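The ring of atoms in which the bonds change takes its five members from the two molecules of the step, `[N-:5]=[N+:3]=[O:8].CC[C:7](C(=O)OC)=[CH2:1]>>CC[C@:7]1(C(=O)OC)[O:8][N:3]=[N:5][CH2:1]1`. The step drawn here, read from left to right, is a 1,3-dipolar cycloaddition of nitrous oxide to an alkene. Two molecules stand on the left. Nitrous oxide, `[N-:5]=[N+:3]=[O:8]`, is a chain of three atoms with N3 in the middle: N3 bears a formal positive charge, N5 at one end bears a formal negative charge, and O8 stands at the other end. The alkene, `CC[C:7](C(=O)OC)=[CH2:1]`, has its double bond between C7 and C1. C1 is a methylene end with two hydrogens. C7 bears an ethyl group and a methyl ester group, the latter joined through its carbonyl carbon, and C7 bears no hydrogen. One molecule stands on the right, `CC[C@:7]1(C(=O)OC)[O:8][N:3]=[N:5][CH2:1]1`, in which the ring is closed and runs in the sequence O8, N3, N5, C1, C7. Two bonds are new: O8-C7 forms between the oxygen end of the chain and the substituted alkene carbon, and N5-C1 forms between the nitrogen end and the methylene end. O8-N3 drops to a single bond. C7-C1 drops to a single bond. The formal charges on N5 and N3 are gone on the right. C7 is a stereocentre in the product, drawn in one configuration. At the transition state the ester carbonyl group is s-cis: its oxygen stands on the same side of its bond to C7 as the double bond C7-C1. Energies, geometries and harmonic frequencies alike come from B3LYP-D3(BJ)/def2-SVP, gas phase; each reaction energy is the difference between the separate, relaxed molecules of the two sides: what the product side has, less what the reactant side has; throughout this class two molecules become one. This step's reaction energy is -5.5 kcal/mol in electronic energy and -2.9 kcal/mol with zero-point energy: a correction of +2.6 kcal/mol. Joining two molecules into one turns part of their free motion into vibrations; each vibration holds zero-point energy even at absolute zero, and the product side carries more of that energy. Whatever the class, over 22,029 computed steps in which two molecules become one, the largest with 28 non-hydrogen atoms, the corrections centre on a median of +4.5 kcal/mol, with four in five between +3.4 kcal/mol and +5.6 kcal/mol; a step of an unknown class can go by this: add 4.5 kcal/mol to its electronic reaction energy, give or take 1.1 kcal/mol. That count is mostly of cycloadditions, though, and a whole class of any kind can lie outside its margin. Within the class, over 152 counted steps, the correction has its median at +3.0 kcal/mol; +2.5 kcal/mol to +3.4 kcal/mol holds four of five; this step lies inside that range. The finer rule puts the reaction energy with zero-point energy of a further step of the class at its electronic reaction energy plus 3.0 kcal/mol, margin 0.5 kcal/mol (how far that range reaches from its median); the two margins come from how far the corrections scatter; the error of the level itself is in neither. Here the rule by the count of molecules yields -1.0 kcal/mol and the calculation -2.9 kcal/mol: a gap of 1.9 kcal/mol, outside that rule's margin of 1.1 kcal/mol. The class's rule, worked likewise: -5.5 kcal/mol plus 3.0 kcal/mol gives -2.5 kcal/mol, 0.4 kcal/mol from the computed -2.9 kcal/mol, inside the class's margin of 0.5 kcal/mol; on this step the class's rule is the closer of the two.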